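Exam question: for the step `CCC(=O)[C:5]1=[CH:1][CH2:3][C:6]1=O>>CCC(=O)[C:5]([CH:1]=[CH2:3])=[C:6]=O`, which bonds change, where on the path does the transition state lie, and how high is the barrier?

Answer. C5 carries the propanoyl group, a three-carbon chain attached through its carbonyl carbon. On one side of C5 stands C6, a carbonyl carbon with its oxygen. On the other side stands C1, which carries one hydrogen and is joined to C5 by the drawn double bond. C3 is a methylene carbon linked to both C1 and C6. The reactant holds a four-membered ring made up of four carbons, and the propanoyl group lies outside that ring. On the right of the arrow the ring is gone. C3 now ends a vinyl group, C6 is the central carbon of a ketene, and C5 bears the propanoyl group, the vinyl group and the ketene carbon. Four bonds take part. C6-C3 breaks. C1-C3 rises to a double bond, C6-C5 rises to a double bond, and C5-C1 drops to a single bond. The other three atom pairs stay bonded.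

As drawn, from left to right, this step is an electrocyclic ring opening of a cyclobutenone to a vinylketene.

The forecaster reasoned that the pi system would reorganize continuously as the ring opened. It concluded that the opening would be a concerted pericyclic process with a single transition state, and that no intermediate would lie on the way. The path should therefore run in one stage. The forecaster judged C6-C3 to be the weakest bond of the ring. It expected the conjugation building up between the new vinyl group and the ketene to assist the breaking. The propanoyl group on C5 should extend delocalization, and its effect on the barrier should be small. The forecaster reasoned that conjugation would bring the barrier somewhat down from that of a parent-like framework. The forecaster pictured the breaking bond as clearly stretched at the transition state, with the rotation only partial. The transition state should therefore be central, with rotation and cleavage running synchronously.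

The path can now be followed from the reactant end. For the energies along it, the level is B3LYP-D3(BJ)/def2-SVP in the gas phase and the energies are given in electronic energy, unless something else is named; a barrier is counted from the minimum at the reactant end of the path. The bond orders are of Wiberg's kind, in the IAO basis.

The overall course of the path comes next. The blind forecast that the path would run in one stage holds: the path runs in one stage.

At the saddle point the atoms to look at are C6 and C3, the pair whose link is being lost. 50% into the stretch of the path in which the bonds change, the electronic energy at B3LYP-D3(BJ)/def2-SVP in the gas phase stands at 22.6 kcal/mol above the minimum at the reactant end of the path; C6-C3 is 2.05 Å long (bond order 0.47). How far along the stretch does that saddle point stand? The transition state lies at 50% of the stretch of the path in which the bonds change. The breaking bond gives its own marker on that scale. C6-C3 is half changed at 49% of that stretch. The blind forecast that the transition state would be central holds: judged by how far the bond changes have come, the transition state is central.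

How high is the climb to this point? The calculation arrives at a barrier in electronic energy above the minimum at the reactant end of the path at B3LYP-D3(BJ)/def2-SVP in the gas phase that comes to 22.6 kcal/mol. Beside it stands a barrier in electronic energy above the minimum at the reactant end of the path at ωB97M-V/def2-TZVP//B3LYP-D3(BJ)/def2-SVP in the gas phase that comes to 25.5 kcal/mol. As to the height alone, the blind forecast of 28.0 kcal/mol for the barrier in electronic energy above the minimum at the reactant end of the path at B3LYP-D3(BJ)/def2-SVP in the gas phase was 5.4 kcal/mol too high.

On the far side of the barrier the same pair of atoms is the thing to watch. 96% into the stretch of the path in which the bonds change, the electronic energy at B3LYP-D3(BJ)/def2-SVP in the gas phase stands at 6.4 kcal/mol above the minimum at the reactant end of the path; C6-C3 is 2.42 Å long (bond order 0.10). At 96% of that stretch the path is not yet at its end: the energy there lies 15.8 kcal/mol above the minimum at the product end of the path. The step carries a -9.4 kcal/mol reaction energy in electronic energy between the minima at the two ends of the path at B3LYP-D3(BJ)/def2-SVP in the gas phase.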